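One starting structure, two ways through the same rearrangement. The allyl vinyl sulfide `Brc1ccc([C:3]([S:2][CH2:9][CH:6]=[CH2:8])=[CH2:5])cc1` carries a bromophenyl ring on C3, and both routes lead to the thioketone `Brc1ccc([C:3](=[S:2])[CH2:5][CH2:8][CH:6]=[CH2:9])cc1`. The whole change, with labels on the reacting atoms, is `Brc1ccc([C:3]([S:2][CH2:9][CH:6]=[CH2:8])=[CH2:5])cc1>>Brc1ccc([C:3](=[S:2])[CH2:5][CH2:8][CH:6]=[CH2:9])cc1`.

Reading the bonds off the drawing is quick. C5-C8 forms between the two methylene ends. S2-C9 breaks. C3-S2 rises to a double bond and C9-C6 rises to a double bond, while C5-C3 drops to a single bond and C6-C8 drops to a single bond. The list is the same for both routes. At the transition state the reacting atoms form a ring of six atoms, and the fork lies in the shape of that ring: one path goes by the name boat, the other by the name chair.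

That leaves a few things open. How evenly do the six bonds change in each shape? Where does the sulfur stand in charge? How high is each barrier, and how wide is the gap between them?

Bond changes come before energies, and a word on terms is needed: by bond order is meant the Wiberg bond order in the IAO basis, by charge the IAO charge, at B3LYP-D3(BJ)/def2-SVP. On where the saddle point lies along the way, the transition state is central in both paths. For the chair shape, S2-C9 and C5-C8 are about equally far along at the chair transition state. A good part of the rest is shared, as the two paths are about the same in the mean share of their change in bond order that the two forming and breaking bonds have made, the charge on C5, the charge on C9 and the charge on C8, all at the transition state.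

What sets the two shapes apart? One measure is how evenly the bond changes run, and here the synchronicity at the boat transition state, 0.83, is smaller than that at the chair transition state, 0.99. Another is the sulfur atom, where the charge on S2 at the boat transition state, -0.06 e, is more negative than that at the chair transition state, -0.03 e.

Now the energies, with the convention stated once: what follows is electronic energy at ωB97M-V/def2-TZVP on geometries from B3LYP-D3(BJ)/def2-SVP in the gas phase wherever nothing else is named, with each barrier counted from the reactant at its lowest located minimum. Does the product side tell the two routes apart? Both end in the same thioketone, and the calculation finds that the reaction energy in electronic energy between the separate, relaxed molecules of the two sides at ωB97M-V/def2-TZVP//B3LYP-D3(BJ)/def2-SVP in the gas phase on the boat path, -2.4 kcal/mol, and that on the chair path, -2.3 kcal/mol, are about the same.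

The barriers are the point of the comparison, and both are counted from the same reactant. At the level used for the geometries themselves, the barrier in electronic energy above the reactant at its lowest located minimum at B3LYP-D3(BJ)/def2-SVP in the gas phase on the boat path, 23.8 kcal/mol, is higher than that on the chair path, 19.0 kcal/mol. With the energies refined on those same geometries, going from the boat path to the chair path lowers the barrier in electronic energy above the reactant at its lowest located minimum at ωB97M-V/def2-TZVP//B3LYP-D3(BJ)/def2-SVP in the gas phase by 6.0 kcal/mol, from 31.8 kcal/mol to 25.8 kcal/mol. As for the verdict, the chair path is favoured over the boat path, of the paths computed.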